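`CC(C)(C)[C:9]1=[CH:5][CH:8]=[CH:4][C:2](C)(C)[S:6]1`

C2, the saturated ring carbon of `C[C:2]1(C)[CH:4]=[CH:8][CH:5]=[C:9](C(C)(C)C)[S:6]1`, carries two methyl groups and is bonded to S6. S6 is also bonded to C9, which carries a tert-butyl group. The drawn change is `CC(C)(C)[C:9]1=[CH:5][CH:8]=[CH:4][C:2](C)(C)[S:6]1>>CC(C)(C)[C:9](/[CH:5]=[CH:8]\[CH:4]=[C:2](C)C)=[S:6]`.

As drawn, from left to right, this step is a six-electron ring opening of a 2H-thiopyran, in which the bond from sulfur to the saturated ring carbon breaks, to an open-chain thiocarbonyl compound with a cis middle double bond.

Which bonds change as drawn? S6-C2 breaks. S6-C9 rises to a double bond, C2-C4 rises to a double bond, and C8-C5 rises to a double bond. C4-C8 drops to a single bond, and C5-C9 drops to a single bond.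

What should this cost? The forecaster pictured a tertiary carbon-sulfur bond that stretches easily. It reasoned that a soft polarizable sulfur would tolerate the partly broken bond. The forecaster judged a thiocarbonyl double bond a poor substitute for a carbon-sulfur single bond plus a carbon-carbon pi bond, a mistaken tally, since the net trade is only a carbon-sulfur sigma bond for a carbon-sulfur pi bond. The open chain was expected to lie above the ring despite its more substituted alkene and its conjugation.

How high is the saddle point? Unless something else is named, an energy here is an electronic energy at ωB97M-V/def2-TZVP on geometries from B3LYP-D3(BJ)/def2-SVP in the gas phase and a barrier is counted from the reactant at its lowest located minimum. The step shows a barrier of 33.8 kcal/mol above the reactant at its lowest located minimum, in electronic energy at ωB97M-V/def2-TZVP//B3LYP-D3(BJ)/def2-SVP in the gas phase. The blind forecast of 26.0 kcal/mol for the barrier in electronic energy above the reactant at its lowest located minimum at ωB97M-V/def2-TZVP//B3LYP-D3(BJ)/def2-SVP in the gas phase came out 7.8 kcal/mol too low.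

Does that figure depend on the kind of energy? Next comes zero-point energy, where the calculation has a barrier of 32.3 kcal/mol above the reactant at its lowest located minimum, in electronic energy with zero-point energy at ωB97M-V/def2-TZVP//B3LYP-D3(BJ)/def2-SVP in the gas phase.

The enthalpy of activation is the enthalpy difference between the saddle point and the reactant: the electronic energy difference plus zero-point and thermal energy and the pressure-volume term. The corresponding value is a barrier of 32.4 kcal/mol above the reactant at its lowest located minimum, in enthalpy at ωB97M-V/def2-TZVP//B3LYP-D3(BJ)/def2-SVP in the gas phase.

What does free energy give? The harmonic treatment yields a barrier of 31.8 kcal/mol above the reactant at its lowest located minimum, in free energy (harmonic, 1 atm) at ωB97M-V/def2-TZVP//B3LYP-D3(BJ)/def2-SVP in the gas phase. Treating the low modes after Grimme yields a barrier of 32.0 kcal/mol above the reactant at its lowest located minimum, in free energy (low modes after Grimme, 1 atm) at ωB97M-V/def2-TZVP//B3LYP-D3(BJ)/def2-SVP in the gas phase.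

The standard state is one further choice. With harmonic modes the step has a barrier of 31.8 kcal/mol above the reactant at its lowest located minimum, in free energy (harmonic, 1 M) at ωB97M-V/def2-TZVP//B3LYP-D3(BJ)/def2-SVP in the gas phase. With the Grimme treatment it has a barrier of 32.0 kcal/mol above the reactant at its lowest located minimum, in free energy (low modes after Grimme, 1 M) at ωB97M-V/def2-TZVP//B3LYP-D3(BJ)/def2-SVP in the gas phase.

From where is the climb counted? The path has a starting point of its own, and from it the step shows a barrier of 33.8 kcal/mol above the minimum at the reactant end of the path, in electronic energy at ωB97M-V/def2-TZVP//B3LYP-D3(BJ)/def2-SVP in the gas phase.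

Where does the step lead? The step has a 20.8 kcal/mol reaction energy between the reactant and the product, each at its lowest located minimum, in electronic energy at ωB97M-V/def2-TZVP//B3LYP-D3(BJ)/def2-SVP in the gas phase. The blind forecast of 7.0 kcal/mol for the reaction energy in electronic energy between the reactant and the product, each at its lowest located minimum at ωB97M-V/def2-TZVP//B3LYP-D3(BJ)/def2-SVP in the gas phase came out 13.8 kcal/mol too low. The path has a 24.1 kcal/mol reaction energy between the minima at the two ends of the path, in electronic energy at ωB97M-V/def2-TZVP//B3LYP-D3(BJ)/def2-SVP in the gas phase. It also has an 18.7 kcal/mol reaction energy between the minima at the two ends of the path, in electronic energy at B3LYP-D3(BJ)/def2-SVP in the gas phase.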